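I start with the drawing: `CC(C)(C)S[C:5]([O:8][CH2:3][CH:9]=[CH2:1])=[S:6]>>CC(C)(C)S[C:5](=[O:8])[S:6][CH2:1][CH:9]=[CH2:3]`. On the left, C5 is the hub. It carries three groups: a sulfur bearing a tert-butyl group, S6 as a double-bonded sulfur, and O8. That tert-butyl sulfur has no label, and its bond to C5 stays in place on both sides. O8 carries the allyl group. C3 is the methylene end on oxygen, C9 is the middle carbon, and C1 is the terminal methylene of the double bond.

Now the right side. S6 is bonded to C1, and O8 has lost C3. So S6-C1 forms and O8-C3 breaks. Around the hub, C5-O8 rises to a double bond and S6-C5 drops to a single bond. In the allyl chain, C3-C9 rises to a double bond and C9-C1 drops to a single bond.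

As drawn, from left to right, this step is a concerted [3,3] rearrangement of an O-allylic thiono compound to the S-allylic thiolo compound.

I fix the geometry next. The saddle point and the minima on both sides were optimised at B3LYP-D3(BJ)/def2-SVP. At the saddle point the reacting atoms form a ring of six atoms, in a boat shape. Every other level below is a single point on those structures.

Two questions are open. How high is the barrier? How far does that number differ from level to level?

I need energies now. Unless something else is named, an energy here is an electronic energy at B3LYP-D3(BJ)/def2-SVP in the gas phase, and a barrier is counted from the reactant at its lowest located minimum. The reactant faces a barrier of 24.7 kcal/mol above the reactant at its lowest located minimum, in electronic energy at B3LYP-D3(BJ)/def2-SVP in the gas phase. For the whole step I have a reaction energy between the reactant and the product, each at its lowest located minimum, in electronic energy at B3LYP-D3(BJ)/def2-SVP in the gas phase that comes to -14.9 kcal/mol.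

I take the other levels one at a time. What is the barrier at the first of them? The calculation arrives at a barrier of 27.1 kcal/mol above the reactant at its lowest located minimum, in electronic energy at B3LYP/def2-SVP//B3LYP-D3(BJ)/def2-SVP in the gas phase. And the whole step? Its balance is a reaction energy between the reactant and the product, each at its lowest located minimum, in electronic energy at B3LYP/def2-SVP//B3LYP-D3(BJ)/def2-SVP in the gas phase that comes to -14.3 kcal/mol. I note the shift: with B3LYP-D3(BJ)/def2-SVP as the reference, B3LYP/def2-SVP//B3LYP-D3(BJ)/def2-SVP gives a barrier, counted from the reactant at its lowest located minimum, that is 2.4 kcal/mol higher, in electronic energy in the gas phase.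

Now another functional on the same basis set. The reactant here faces a barrier of 27.6 kcal/mol above the reactant at its lowest located minimum, in electronic energy at PBE0-D3(BJ)/def2-SVP//B3LYP-D3(BJ)/def2-SVP in the gas phase. The step closes with a reaction energy between the reactant and the product, each at its lowest located minimum, in electronic energy at PBE0-D3(BJ)/def2-SVP//B3LYP-D3(BJ)/def2-SVP in the gas phase that comes to -15.1 kcal/mol. Again the shift: with B3LYP-D3(BJ)/def2-SVP as the reference, PBE0-D3(BJ)/def2-SVP//B3LYP-D3(BJ)/def2-SVP gives a barrier, counted from the reactant at its lowest located minimum, that is 2.9 kcal/mol higher, in electronic energy in the gas phase.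

One level remains. I write down a barrier of 31.2 kcal/mol above the reactant at its lowest located minimum, in electronic energy at M06-2X/6-31G(d)//B3LYP-D3(BJ)/def2-SVP in the gas phase. Beside it goes a reaction energy between the reactant and the product, each at its lowest located minimum, in electronic energy at M06-2X/6-31G(d)//B3LYP-D3(BJ)/def2-SVP in the gas phase that comes to -13.1 kcal/mol. The shift completes the set: with B3LYP-D3(BJ)/def2-SVP as the reference, M06-2X/6-31G(d)//B3LYP-D3(BJ)/def2-SVP gives a barrier, counted from the reactant at its lowest located minimum, that is 6.5 kcal/mol higher, in electronic energy in the gas phase.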